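Here is the problem as it is set. You are given the step `C1[C@@H:1]2[CH2:8][O:2][CH2:6][C@H:9]12>>C([CH:1]=[CH2:8])[CH2:9][CH:6]=[O:2]`. How high is the barrier above the reactant, and at the transition state, which of O2-C8 and C9-H6 is further along? Give the answer in this convention. The energies at ωB97X-D3/def2-TZVP are electronic energies in the gas phase, each side as the set optimised it: the energies and the saddle point come from the data set of Grambow, Pattanaik and Green, which checked that the motion of the imaginary mode fits the bonds that change and reports no path followed down from the saddle point. Ours, at B3LYP-D3(BJ)/def2-SVP on the set's geometries, are the bond orders (Wiberg, IAO basis), the IAO charges and any energy named at that level.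

Begin with the drawn structures. The reactant `[CH2:6]1[O:2][CH2:8][C@H:1]2C[C@@H:9]12` has a five-membered ring holding O2, fused to a three-membered carbon ring. The product `[CH2:8]=[CH:1]C[CH2:9][CH:6]=[O:2]` is an open chain. Which bonds change? C6-H6 breaks, O2-C8 breaks and C9-C1 breaks, while C9-H6 forms. C6-O2 rises to a double bond, and C8-C1 rises to a double bond. What kind of transition state is it? The reacting atoms form a ring of six atoms.

What would you expect from the structures alone? The forecaster reasoned that the three-membered ring makes C9-C1 cheap to stretch, so that bond should be long at the saddle point. It thought the carbon-oxygen bond to be the stronger one, so that O2-C8 should be stretched less. The forecaster argued that three partly broken bonds would cost energy, and it expected the new carbonyl group and alkene to give part of it back.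

Now to the computed saddle point. Its geometry has O2-C8 at 2.50 Å at the transition state, against O2-C8 at 1.42 Å in the reactant. On that distance: the blind forecast of 1.95 Å for O2-C8 at the transition state was 0.55 Å too short. The carbon-carbon bond of the small ring appears as C9-C1 at 1.93 Å. The forecast of 2.15 Å for C9-C1 was 0.22 Å too long. How far has each of the two bonds in question come? O2-C8 stands at 76% of its change in bond order, and C9-H6 stands at 16% of its change in bond order. At the transition state, O2-C8 is further along than C9-H6.

And the height? The calculation gives a 74.4 kcal/mol barrier above the reactant. As for the energy: the blind forecast of 46.0 kcal/mol for the barrier was 28.4 kcal/mol too low. Between the two sides you find a -3.4 kcal/mol reaction energy. The way back has a reverse barrier of 77.8 kcal/mol above the product.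

Answer: a barrier of 74.4 kcal/mol above the reactant at ωB97X-D3/def2-TZVP; O2-C8 further along than C9-H6 at the transition state.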